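The step under discussion is drawn as `CC[CH-:7][N+:2](C)(C)[CH2:8][CH3:6]>>CC[CH2:7][N:2](C)C.[CH2:8]=[CH2:6]`. As drawn, from left to right, this step is an alpha',beta elimination of a free ammonium ylide over five centres, the ylide carbon taking the beta hydrogen, giving an alkene and a tertiary amine. The bond to be made is H6-C7, and the bonds to be broken are H6-C6 and C8-N2. The reactant `CC[CH-:7][N+:2](C)(C)[CH2:8][CH3:6]` carries opposite formal charges on neighbouring atoms. N2 is the cationic nitrogen and bears two methyl groups, while C7, bonded to it, is the anionic carbon and bears one hydrogen and an ethyl group. The fourth substituent on N2 is an ethyl group attached through C8, whose terminal carbon C6 holds H6 among its three hydrogens. In the tertiary amine `CC[CH2:7][N:2](C)C`, C7 now bears the former H6 and both formal charges are gone. C6-C8 rises to a double bond in the separate molecule `C=C`. In this class one molecule passes through the saddle point; its barriers here are measured from the reactant at its lowest located minimum, at B3LYP-D3(BJ)/def2-SVP, gas phase, on that level's own geometries and harmonic frequencies. The energy that vibrations keep at absolute zero, the zero-point energy, differs between starting point and saddle point: that difference is added to the electronic barrier. This step's barrier goes from 5.9 kcal/mol in electronic energy to 4.3 kcal/mol with zero-point energy: by -1.6 kcal/mol. 35 steps of the class are counted: their median correction is -3.2 kcal/mol, and four of five run from -4.0 kcal/mol to -1.6 kcal/mol; this step's correction lies at the upper end of that range. The class's lesson for a further step: electronic barrier less 3.2 kcal/mol for the barrier with zero-point energy; a margin of 1.6 kcal/mol covered at least four in five counted steps. Here: 2.7 kcal/mol with the median correction, 4.3 kcal/mol by the calculation: 1.6 kcal/mol apart, inside the margin.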